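In `COC(=O)[C:1](C#N)=[N+:2]=[N-:5].CS[CH:9]=[CH2:7]>>COC(=O)[C@@:1]1(C#N)[N:2]=[N:5][C@H:9](SC)[CH2:7]1` the bonds to make are C1-C7 and N5-C9, and no bond has to break outright. What gives way is multiple bonding: C1-N2 drops to a single bond, and C7-C9 drops to a single bond. N2-N5 is drawn double on both sides of the arrow, so the drawing alone says nothing about what happens to it.

Start with the diazo compound. C1 carries the ester group and the cyano group, has no hydrogen, and is double-bonded to N2. N2 bears the formal plus charge, and N5, at the end of the chain, bears the formal minus charge. In the other molecule, C7 is the methylene end of the alkene, and C9 carries one hydrogen and the methylthio group.

Now pair the ends. C1 and N5 are the two ends of the three-atom chain, and C7 and C9 are the two ends of the alkene. C1 goes to C7 and N5 goes to C9, so the carbon with the sulfur ends up bonded to nitrogen, and the methylene ends up bonded to the carbon with the ester and cyano groups.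

Walk round the product: C1, N2, N5, C9, C7 and back to C1, a five-membered ring with N2 and N5 joined by a double bond. Nothing leaves. Every atom of both molecules is in the product, both nitrogens included, and the formal charges are gone. C1 is now a ring carbon with the ester and cyano groups on it, C9 is a ring carbon with the methylthio group and one hydrogen, and the product is drawn with a defined configuration at both.

All of this happens in one step, and at the transition state the reacting atoms form a ring of five atoms, with the ester carbonyl group s-cis to the C1-N2 bond. How high is that saddle point?

Energies are electronic, at B3LYP-D3(BJ)/def2-SVP; the barrier is counted from the complex of the two partners; each number in a solvent rests on single points at the gas-phase geometries and is set against the gas phase; 0.5 kcal/mol or less counts as about the same. The calculation gives this ring closure a barrier of 26.3 kcal/mol in the gas phase. In acetonitrile the conductor-like model lowers the barrier by 0.5 kcal/mol and SMD lowers it by 1.5 kcal/mol: the first counts as about the same as in the gas phase. In toluene the conductor-like model lowers the barrier by 0.3 kcal/mol and SMD lowers it by 1.1 kcal/mol: the first counts as about the same as in the gas phase. Between the two solvents in the conductor-like model the barrier differs by 0.2 kcal/mol, which counts as about the same. Charges are IAO charges. The labelled atoms are, as drawn, the carbons C1, C7 and C9 and the nitrogens N2 and N5: C1-C7 and N5-C9 form at them, C1-N2 and C7-C9 drop to a single bond, and N2-N5 is drawn double on both sides. The labelled atoms bear 0.24 e less charge, whatever its sign, at the transition state than at the reactant end of the path. Of every 100 steps computed alike whose labelled atoms bear over 0.10 e less charge, signs aside, at the transition state, acetonitrile in the conductor-like model lowers the barrier in 31, leaves it about the same in 36 and raises it in 33: this step is one of the 36 with about the same barrier; in SMD acetonitrile lowers this step's barrier.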